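Two bonds have to be made in `C/[N+:8]([CH2-:9])=[CH:1]\C#N.C/[CH:7]=[N:5]/C>>C[N:8]1[CH2:9][C@H:7](C)[N:5](C)[C@@H:1]1C#N`: C1-N5 and C9-C7. As drawn, from left to right, this step is a 1,3-dipolar cycloaddition of an azomethine ylide to an imine. Partner A is `[CH2-:9]/[N+:8](C)=[CH:1]/C#N`, which bears C1, N8 and C9, and partner B is `C/[CH:7]=[N:5]/C`, which bears N5 and C7. No bond breaks as drawn. N5-C7 drops to a single bond, and so does C1-N8. Now the groups on the reacting atoms. C1 carries the cyano group and one hydrogen. N8 carries a methyl group and the formal plus charge. C9 is a methylene end with the formal minus charge. On partner B, C7 carries a methyl group, and N5 carries another. The product is a five-membered ring. That much I can read off the drawing.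

Open questions next. What are the lengths of the forming bonds at the saddle point? Where does it lie between the two ends? Does an intermediate interrupt the path? How high is the climb?

I take the geometry. The optimised structure has lengths of 2.39 Å for C1-N5 and 2.12 Å for C9-C7 at the transition state. Its shape is endo: the methyl group on C7 points to the side of N8. The product holds a C1-N5 distance of 1.47 Å at the product end of the path and a C9-C7 distance of 1.56 Å.

Distances done; now I turn to bonding. For that, by bond order is meant the Wiberg bond order in the IAO basis, by charge the IAO charge, at B3LYP-D3(BJ)/def2-SVP. How far has each forming bond come? The bond order of C9-C7 at the transition state, 0.42, is larger than that of C1-N5, 0.25. C1-N5 has covered 26% of the way to its product bond order at the transition state, and C9-C7 has covered 43% of the way to its product bond order. I also note a synchronicity of 0.76 at the transition state. The two forming bonds have made 35% of their change in bond order on average at the transition state, and the saddle point is early. On the intermediate question, the path runs in one stage.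

What of the bonds that lose order? The saddle point has an N5-C7 bond order of 1.53 at the transition state and a C9-N8 bond order of 1.26.

What happens to the charges at the reacting ends? On partner A I find C1 with a charge of -0.26 e at the reactant end of the path and C1 with a charge of -0.12 e at the transition state. Its other end has C9 with a charge of -0.29 e at the reactant end of the path and C9 with a charge of -0.23 e at the transition state. On partner B I find N5 with a charge of -0.26 e at the reactant end of the path and N5 with a charge of -0.33 e at the transition state.

What does it cost to bend each partner into shape? Now I need energies. Unless something else is named, barriers are counted from the separated molecules and given in free energy (low modes after Grimme, 1 M), in the gas phase, at ωB97M-V/def2-TZVP//B3LYP-D3(BJ)/def2-SVP. The electronic distortion energy of partner A at B3LYP-D3(BJ)/def2-SVP in the gas phase, 11.6 kcal/mol, and that of partner B, 10.9 kcal/mol, are about the same. Next comes an electronic interaction energy of -17.6 kcal/mol between the two distorted partners at the transition state at B3LYP-D3(BJ)/def2-SVP in the gas phase. The electronic profile has a 5.0 kcal/mol barrier at B3LYP-D3(BJ)/def2-SVP in the gas phase, in electronic energy, above the separated molecules.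

How high is the climb I asked about? My working figure is a 22.0 kcal/mol barrier at ωB97M-V/def2-TZVP//B3LYP-D3(BJ)/def2-SVP in the gas phase, in free energy (low modes after Grimme, 1 M), above the separated molecules. Where does the step end? It ends with a reaction energy of -34.1 kcal/mol at ωB97M-V/def2-TZVP//B3LYP-D3(BJ)/def2-SVP in the gas phase, in free energy (low modes after Grimme, 1 M), between the separate, relaxed molecules of the two sides.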